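`C[CH2:6][S:8][S@@:1](C)=[O:2]`

The bonds to make and break are H6-O2, H6-C6 and S8-S1, in this reaction: `C[CH2:6][S:8][S@@:1](C)=[O:2]>>C[CH:6]=[S:8].C[S:1][OH:2]`. The step drawn here, read from left to right, is a syn elimination of a thiosulfinate over five centres, giving a thiocarbonyl compound and a sulfenic acid. The starting material `C[CH2:6][S:8][S@@:1](C)=[O:2]` is one molecule with two sulfur atoms joined in its chain. C6 is a methylene carbon that bears a methyl group, H6 and S8. S8 is joined to S1, and S1 bears a methyl group and a double bond to O2; it is drawn as a stereocentre. H6 moves from C6 to O2, and with S8-S1 broken the molecule comes apart in two. At the saddle point the reacting atoms H6, C6, S8, S1 and O2 form a ring of five atoms. C6-S8 rises to a double bond in `C[CH:6]=[S:8]`, and S1-O2 drops to a single bond in `C[S:1][OH:2]`, where O2 now bears the former H6. Geometries from B3LYP-D3(BJ)/def2-SVP; on them electronic energies in the gas phase, barriers from the reactant at its lowest located minimum. The barrier of this step: 16.1 kcal/mol at B3LYP/def2-SVP; 16.6 kcal/mol at B3LYP-D3(BJ)/def2-SVP; the move, +0.5 kcal/mol. The moves of 96 steps computed alike in its class have the median +0.7 kcal/mol; eight of ten moves range from +0.1 kcal/mol to +1.9 kcal/mol: this step lies inside that span. The class's median move, +0.7 kcal/mol, is smaller than the allowance, so it is the allowance that counts; what carries over to a next step computed alike is the barrier at B3LYP/def2-SVP plus the class's median, with an allowance of 1.2 kcal/mol, as an estimate of the barrier at B3LYP-D3(BJ)/def2-SVP: in eight of ten cases or more a counted step stayed within the allowance. With no median added, this step's two barriers, 16.1 kcal/mol and 16.6 kcal/mol, are 0.5 kcal/mol apart; the class's median added gives a sum of 16.8 kcal/mol, 0.2 kcal/mol away: within the allowance. This step is one of the 96 steps counted. The def2-SVP basis is too small for the bonds of oxidised sulfur. On the same geometries the more reliable ωB97M-V/def2-TZVP gives this step a barrier of 27.9 kcal/mol.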